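`[H]/N=[C:7](N)\[N+:1](=N/O)[O-:6]`

One bond to make and one to break, C7-O6 and C7-N1, in this reaction: `[H]/N=[C:7](N)\[N+:1](=N/O)[O-:6]>>[H]/N=[C:7](/N)[O:6]/[N:1]=N/O`. The class of this step gathers steps that start from one molecule, drawn from a public data set and recomputed alike, in each of which, as here, a carbon-oxygen bond forms and a carbon-nitrogen bond breaks. For the class it counts which bonds change and which of them share an atom, nothing else in the molecule; no member has more than 10 non-hydrogen atoms.

The reactant is a single neutral molecule with two formal charges on neighbouring atoms, and it has no ring. C7 carries an imino group with one hydrogen on its nitrogen, an amino group and N1, so three nitrogens surround it. N1 bears the formal positive charge. Besides C7 it holds O6, which bears the formal negative charge, and it has a double bond to a further nitrogen, which in turn carries a hydroxyl group. O6 is a terminal oxygen, joined to N1 alone, and the drawing gives it no bond to C7. C7 and O6 are both attached to N1, so the two atoms that must link up are one atom apart. The step takes one molecule to one isomer, with C7 passing from N1 to O6. In the product the new C7-O6 bond gives C7 an oxygen in place of N1, and O6 is a two-bonded oxygen bridging C7 and N1. N1 is now neutral, with O6 and the double bond to nitrogen as its neighbours, and the two formal charges are gone.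

The geometries come from B3LYP-D3(BJ)/def2-SVP; the barriers, electronic energies in the gas phase, count from the minimum at the reactant end of the path. 37.3 kcal/mol at B3LYP/def2-SVP, 38.2 kcal/mol at B3LYP-D3(BJ)/def2-SVP: this step's barrier moves by +0.9 kcal/mol between the two. Its class, 145 steps computed alike, has a median of +0.8 kcal/mol for that change, with eight of ten from +0.2 kcal/mol to +1.2 kcal/mol: this step lies inside that span. For a next step computed alike expect the barrier at B3LYP-D3(BJ)/def2-SVP within 0.6 kcal/mol of its barrier at B3LYP/def2-SVP plus the class's median: in the class itself that held for eight of ten or more of the steps. Left as it stands, this step's 37.3 kcal/mol at B3LYP/def2-SVP lies 0.9 kcal/mol from its barrier at B3LYP-D3(BJ)/def2-SVP; the class's median added gives a sum of 38.1 kcal/mol, 0.1 kcal/mol away: within the allowance. This step belongs to the 145 steps counted.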